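What did the forecaster have to go on? Only the drawn structures, the list of changing bonds and the questions put to it. It had no geometry of the saddle point and no energy. The reactant is `C[N:1]([NH2:5])[CH:7](C)[OH:4]` and the product is `C[N:1]([OH:4])[CH:7](C)[NH2:5]`.

What can anyone read off these two drawings? In the reactant N1 carries a methyl group and the amino nitrogen N5, and it is bonded to C7. C7 carries a methyl group, a hydrogen and the hydroxyl oxygen O4. In the product the two groups have changed places. C7-O4 breaks and N1-N5 breaks. C7-N5 forms and N1-O4 forms. The bond between N1 and C7 is drawn single on both sides. The reacting atoms form a ring of four atoms at the transition state.

How high did the forecaster expect the barrier to be? The forecaster reasoned that a double exchange of neighbouring groups between saturated centres should be strongly disfavoured. It reasoned that the migrating groups would have to bond through lone pairs while the old sigma bonds were largely lost. Two things were expected to soften this. The forecaster judged the nitrogen-nitrogen bond to be weak. It thought that the lone pair on N1 could help to expel the hydroxyl group from C7. The forecaster concluded that the barrier should stand at the low side of what such exchanges would cost.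

What did it expect of the two breaking bonds? The forecaster pictured the hydroxyl group as close to detached, so that C7-O4 should be heavily stretched. It expected N1-N5 to be clearly stretched as well, though to a smaller length than C7-O4.

Where did it place the transition state? The forecaster argued that the product should lie above the reactant, because a strong carbon-oxygen bond would be traded for a weaker carbon-nitrogen bond. It judged the nitrogen-oxygen bond to be about as weak as the nitrogen-nitrogen bond. With both breaking bonds expected to be stretched and the product expected to stand above the reactant, the forecaster committed to a late transition state.

The RGD1 data set reports no path followed from this saddle point at a DFT level; it assigned the saddle point to this reaction with a trained classifier. The saddle point and the energies are the set's: electronic energies at B3LYP-D3/TZVP in the gas phase, each side as the set optimised it. Ours, at B3LYP-D3(BJ)/def2-SVP on the set's geometries, are the bond orders (Wiberg, IAO basis) and the IAO charges.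

How long is the carbon-oxygen bond at the saddle point? The optimised structure has C7-O4 measuring 2.17 Å at the transition state. On this length, the forecast of 2.30 Å for C7-O4 came out 0.13 Å too long, which counts as a hit.

And the nitrogen-nitrogen bond? The same structure shows N1-N5 measuring 1.73 Å. The forecast of 2.00 Å for N1-N5 came out 0.27 Å too long.

Where do the two forming bonds stand? The geometry has C7-N5 measuring 1.67 Å and N1-O4 measuring 2.26 Å.

How far has each bond come in bond order? For the two breaking bonds, C7-O4 has made 80% of its change in bond order, and N1-N5 has made 37% of its change in bond order. For the two forming bonds, C7-N5 has made 61% of its change in bond order, and N1-O4 has made 19% of its change in bond order. Across the set, the four forming and breaking bonds have made 49% of their change in bond order on average. As to the position of the saddle point, the blind forecast that the transition state would be late does not hold: the transition state is central.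

How do the two sides compare in energy? The calculation finds a reaction energy of 12.3 kcal/mol. For the way back there is a 75.4 kcal/mol reverse barrier above the product.

How high is the forward climb? The saddle point stands at a barrier above the reactant that comes to 87.7 kcal/mol. For this energy, the blind forecast of 80.0 kcal/mol for the barrier came out 7.7 kcal/mol too low.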